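In `Fc1c(F)c(F)c([N:6]=[N+:5]=[N-:1])c(F)c1F.COC(=O)[CH:2]=[CH2:4]>>COC(=O)[C@H:2]1[N:1]=[N:5][N:6](c2c(F)c(F)c(F)c(F)c2F)[CH2:4]1` the groups on the reacting atoms can be read straight off. N6 bears the pentafluorophenyl ring. N1 is the bare end of the azide, and N5 stands between these two nitrogens. C2 bears the ester group, while C4 is a methylene end.

The step drawn here, read from left to right, is a 1,3-dipolar cycloaddition of an azide to an alkene.

What must change? Two bonds form, N6-C4 and N1-C2, and they close a ring of five atoms: C2, N1, N5, N6 and C4. C4-C2 drops to a single bond. N6-N5 drops to a single bond too.

How high should the climb be? The forecaster reasoned that the pentafluorophenyl group would lower the orbital energies of the azide. That should hurt an azide that must act as a nucleophile toward an electron-poor alkene. The forecaster concluded that the frontier gap would not be especially narrow, and it expected an ordinary barrier for an uncatalysed step.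

And where should the step end? The forecaster reasoned that trading two pi bonds for two sigma bonds in a new ring would be exothermic. The lost conjugation of the azide and its aryl ring should temper that gain.

Now the calculation. For the energies that come next, unless the sentence names something else, read every energy as electronic energy at ωB97M-V/def2-TZVP on geometries from B3LYP-D3(BJ)/def2-SVP in the gas phase and every barrier as measured from the separated molecules. The bare electronic energy stands at the start of the series, and the calculation finds a barrier of 14.7 kcal/mol above the separated molecules, in electronic energy at ωB97M-V/def2-TZVP//B3LYP-D3(BJ)/def2-SVP in the gas phase. The blind forecast of 22.0 kcal/mol for the barrier in electronic energy above the separated molecules at ωB97M-V/def2-TZVP//B3LYP-D3(BJ)/def2-SVP in the gas phase lies 7.3 kcal/mol over the calculated value.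

What becomes of that number as the kind of energy changes? Zero-point energy is the next term, and with it the step shows a barrier of 15.9 kcal/mol above the separated molecules, in electronic energy with zero-point energy at ωB97M-V/def2-TZVP//B3LYP-D3(BJ)/def2-SVP in the gas phase. Enthalpy brings a barrier of 15.4 kcal/mol above the separated molecules, in enthalpy at ωB97M-V/def2-TZVP//B3LYP-D3(BJ)/def2-SVP in the gas phase.

The free energy of activation is the difference in Gibbs free energy between the transition state and the starting molecules at a given temperature and standard state. The harmonic treatment gives a barrier of 28.5 kcal/mol above the separated molecules, in free energy (harmonic, 1 atm) at ωB97M-V/def2-TZVP//B3LYP-D3(BJ)/def2-SVP in the gas phase. Treating the low modes after Grimme gives a barrier of 29.9 kcal/mol above the separated molecules, in free energy (low modes after Grimme, 1 atm) at ωB97M-V/def2-TZVP//B3LYP-D3(BJ)/def2-SVP in the gas phase.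

The standard state is the remaining choice. The harmonic treatment then carries a barrier of 26.6 kcal/mol above the separated molecules, in free energy (harmonic, 1 M) at ωB97M-V/def2-TZVP//B3LYP-D3(BJ)/def2-SVP in the gas phase. The low-mode treatment carries a barrier of 28.0 kcal/mol above the separated molecules, in free energy (low modes after Grimme, 1 M) at ωB97M-V/def2-TZVP//B3LYP-D3(BJ)/def2-SVP in the gas phase.

Where does the step lead? The path has a reaction energy that comes to -20.6 kcal/mol between the minima at the two ends of the path, in electronic energy at ωB97M-V/def2-TZVP//B3LYP-D3(BJ)/def2-SVP in the gas phase. It also has a reaction energy that comes to -14.6 kcal/mol between the minima at the two ends of the path, in electronic energy at B3LYP-D3(BJ)/def2-SVP in the gas phase. The step shows a reaction energy that comes to -27.7 kcal/mol between the separate, relaxed molecules of the two sides, in electronic energy at ωB97M-V/def2-TZVP//B3LYP-D3(BJ)/def2-SVP in the gas phase. The blind forecast of -30.0 kcal/mol for the reaction energy in electronic energy between the separate, relaxed molecules of the two sides at ωB97M-V/def2-TZVP//B3LYP-D3(BJ)/def2-SVP in the gas phase lies 2.3 kcal/mol under the calculated value.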